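In `Clc1cc[n:7][c:1]([N:8]=[N+:2]=[N-:6])c1>>Clc1cc[n:7]2[n:6][n:2][n:8][c:1]2c1` one bond has to be made, N7-N6, from the ring nitrogen N7 to the end nitrogen N6 of the azide chain. No bond has to break. C1-N8 and N2-N6 stay in place as links of the new ring. Reading along the chain from C1, the atoms are N8, N2 and N6, with a positive formal charge drawn on N2 and a negative one on N6. N7 is a direct neighbour of C1 in the six-membered ring, so the end of the chain has a ring nitrogen within reach. The chlorine stands on the ring carbon across from N7 and takes part in none of the bonds that change. The product as drawn has a five-membered ring fused to the six-membered ring, and that new ring holds four nitrogens and one carbon. The step drawn here, read from left to right, is an azide-tetrazole ring closure.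

The saddle point and the minima on both sides were optimised at B3LYP-D3(BJ)/def2-SVP; every other level here is a single point on those structures. A barrier in a paper always comes with the name of a level. What happens to this barrier when that name changes? Which way does each shift go, and by how many kcal/mol? And how do the two sides of the step compare from level to level?

The level is B3LYP-D3(BJ)/def2-SVP in the gas phase and the energies are given in electronic energy, unless something else is named; a barrier is counted from the reactant at its lowest located minimum.

Take the levels one at a time. Going from B3LYP-D3(BJ)/def2-SVP to B3LYP/6-31G(d)//B3LYP-D3(BJ)/def2-SVP, in electronic energy in the gas phase, lowers the barrier, counted from the reactant at its lowest located minimum, by 2.1 kcal/mol. For the second level, going from B3LYP-D3(BJ)/def2-SVP to B3LYP-D3(BJ)/def2-TZVP//B3LYP-D3(BJ)/def2-SVP, in electronic energy in the gas phase, moves the barrier, counted from the reactant at its lowest located minimum, by 0.1 kcal/mol, which counts as about the same. For the third level, going from B3LYP-D3(BJ)/def2-SVP to PBE0-D3(BJ)/def2-SVP//B3LYP-D3(BJ)/def2-SVP, in electronic energy in the gas phase, moves the barrier, counted from the reactant at its lowest located minimum, by 0.2 kcal/mol, which counts as about the same.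

Now the barriers themselves, in the same order, with the level of the geometry at the head. The step carries a 21.0 kcal/mol barrier in electronic energy above the reactant at its lowest located minimum at B3LYP-D3(BJ)/def2-SVP in the gas phase. Next comes a 19.0 kcal/mol barrier in electronic energy above the reactant at its lowest located minimum at B3LYP/6-31G(d)//B3LYP-D3(BJ)/def2-SVP in the gas phase. After that stands a 20.9 kcal/mol barrier in electronic energy above the reactant at its lowest located minimum at B3LYP-D3(BJ)/def2-TZVP//B3LYP-D3(BJ)/def2-SVP in the gas phase. The list closes with a 21.2 kcal/mol barrier in electronic energy above the reactant at its lowest located minimum at PBE0-D3(BJ)/def2-SVP//B3LYP-D3(BJ)/def2-SVP in the gas phase.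

Now the two ends of the step, the open azide and the closed ring, in the same order of levels. The calculation gives a reaction energy of 2.5 kcal/mol in electronic energy between the separate, relaxed molecules of the two sides at B3LYP-D3(BJ)/def2-SVP in the gas phase. Next comes a reaction energy of 0.1 kcal/mol in electronic energy between the separate, relaxed molecules of the two sides at B3LYP/6-31G(d)//B3LYP-D3(BJ)/def2-SVP in the gas phase. After that stands a reaction energy of 2.6 kcal/mol in electronic energy between the separate, relaxed molecules of the two sides at B3LYP-D3(BJ)/def2-TZVP//B3LYP-D3(BJ)/def2-SVP in the gas phase. The list closes with a reaction energy of -1.7 kcal/mol in electronic energy between the separate, relaxed molecules of the two sides at PBE0-D3(BJ)/def2-SVP//B3LYP-D3(BJ)/def2-SVP in the gas phase. Outside that comparison, ωB97M-V/def2-TZVP, which benchmarks usually find more accurate, gives this step a reaction energy of -3.1 kcal/mol on the same geometries. In electronic energy the step is therefore downhill, not uphill.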